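`O=[C:5]=[C:9](F)F.FC(F)(F)[C:2]#[C:4]Oc1ccccc1`

Which bonds among C9, C5, C2 and C4 have to be made, and which have to give up order, is read from the reaction as drawn: `O=[C:5]=[C:9](F)F.FC(F)(F)[C:2]#[C:4]Oc1ccccc1>>O=[C:5]1[C:9](F)(F)[C:4](Oc2ccccc2)=[C:2]1C(F)(F)F`. The step drawn here, read from left to right, is a [2+2] cycloaddition of a ketene with an alkyne to a cyclobutenone.

One partner is the ketene `O=[C:5]=[C:9](F)F`. Its central carbon, C5, is double-bonded to oxygen on one side and to C9 on the other, and its terminal carbon, C9, carries two fluorine atoms. The other partner is the alkyne `FC(F)(F)[C:2]#[C:4]Oc1ccccc1`, whose triple bond joins C2 and C4. C2 carries a trifluoromethyl group, and C4 carries a phenoxy group attached through its ether oxygen. The product `O=C1C(C(F)(F)F)=C(Oc2ccccc2)C1(F)F` is one molecule with a four-membered carbon ring.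

Two bonds form: C9-C4 joins the terminal ketene carbon to the phenoxy-bearing alkyne carbon, and C5-C2 joins the central ketene carbon to the trifluoromethyl-bearing alkyne carbon. Both new bonds link a carbon of the ketene to a carbon of the alkyne, so the ring is made of two atoms from each partner. No drawn bond breaks outright; each of the two that change keeps a bond between its atoms. C9-C5 drops to a single bond. C2-C4, a triple bond in the alkyne, is the double bond of the ring. C5, C2 and C4 each pass from two bonded neighbours to three, and C9 from three to four.

A single level serves throughout, B3LYP-D3(BJ)/def2-SVP in the gas phase, for geometries and harmonic frequencies too; each reaction energy is the difference between the separate, relaxed molecules of the two sides: what the product side has, less what the reactant side has; the class is one in which two molecules become one. This step's reaction energy: -83.7 kcal/mol in electronic energy, -79.9 kcal/mol with zero-point energy; the correction is +3.8 kcal/mol. Every vibration keeps some energy even at absolute zero, its zero-point energy, and the correction is the change of that energy; two molecules end as one, so free motion has turned into further vibrations, and the product side holds more zero-point energy. Across all classes, over 30,156 computed steps in which two molecules become one (none larger than 28 non-hydrogen atoms), the median of the corrections is +4.5 kcal/mol and four in five fall between +3.4 kcal/mol and +5.6 kcal/mol; for a step whose class is not counted, that gives the rule by the count of molecules: electronic reaction energy plus 4.5 kcal/mol, margin 1.1 kcal/mol. That margin comes from the classes counted, most of them cycloadditions, and holds less often outside them. Narrowed to this class (108 counted steps) the median correction is +3.9 kcal/mol and four in five fall between +3.4 kcal/mol and +5.1 kcal/mol; this step lies inside that range. The reaction energy with zero-point energy of a further step of this class is estimated as its electronic reaction energy plus 3.9 kcal/mol, the margin being 1.2 kcal/mol (how far that range reaches from its median: at least four in five of the counted steps stay within that margin); the margins told here describe the correction's spread, not the reaction energy's accuracy. For this step the count of molecules alone leads to -79.2 kcal/mol, the calculation to -79.9 kcal/mol: a gap of 0.7 kcal/mol, inside the count's margin of 1.1 kcal/mol. The class's rule, worked likewise: -83.7 kcal/mol plus 3.9 kcal/mol gives -79.8 kcal/mol, and that lies 0.1 kcal/mol from the computed -79.9 kcal/mol, inside the class's margin of 1.2 kcal/mol; here the class's rule comes nearer.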